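Which groups sit on or next to the reacting atoms? The reaction as drawn is `C[N+:6](=[CH2:8])[N-:5]C(=O)C(F)(F)F.Br[C:2]#[CH:7]>>C[N:6]1[CH2:8][CH:7]=[C:2](Br)[N:5]1C(=O)C(F)(F)F`. Two molecules stand on the left. The azomethine imine `[CH2:8]=[N+:6](C)[N-:5]C(=O)C(F)(F)F` has a chain of three reacting or adjacent atoms: C8 is a methylene end, N6 carries a methyl group and a formal positive charge, and N5 carries a formal negative charge and a trifluoroacetyl group. The alkyne `[CH:7]#[C:2]Br` has a bromine on C2 and a hydrogen on C7.

The step drawn here, read from left to right, is a 1,3-dipolar cycloaddition of an azomethine imine to an alkyne.

What stands on the right? One molecule, `C[N:6]1[CH2:8][CH:7]=[C:2](Br)[N:5]1C(=O)C(F)(F)F`: a five-membered ring of N5, N6, C8, C7 and C2, with neither formal charge left.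

Which bonds are new? Two bonds form, C8-C7 and N5-C2. The two ends of each partner differ, and the drawing pairs them in one way: the methylene end C8 meets the hydrogen-bearing C7, and N5, with its trifluoroacetyl group, meets C2, with its bromine.

Which bonds are gone? No pair of bonded atoms is parted; two multiple bonds lose order instead. C8-N6 drops to a single bond. C7-C2 is a triple bond on the left and a double bond on the right.

For both reaction energies the reactant side's energy is taken off the product side's: a difference between the separate, relaxed molecules of the two sides; throughout this class two molecules become one; everything here is at B3LYP-D3(BJ)/def2-SVP in the gas phase, the geometries and harmonic frequencies too. This step has an electronic reaction energy of -61.9 kcal/mol; with zero-point energy it stands at -58.0 kcal/mol: a correction of +3.9 kcal/mol. Joining two molecules into one turns part of their free motion into vibrations; each vibration holds zero-point energy even at absolute zero, and the product side carries more of that energy. Across all classes, over 22,029 computed steps in which two molecules become one (none larger than 28 non-hydrogen atoms), the corrections have their median at +4.5 kcal/mol; +3.4 kcal/mol to +5.6 kcal/mol holds four in five; where no class is known, add 4.5 kcal/mol to the electronic reaction energy and keep a margin of 1.1 kcal/mol. That margin comes from the classes counted, most of them cycloadditions, and holds less often outside them. In this class by itself 137 steps are counted: a median correction of +4.4 kcal/mol, with four in five from +4.0 kcal/mol to +4.7 kcal/mol; the step told here stands under that range. The finer rule puts the reaction energy with zero-point energy of a further step of the class at its electronic reaction energy plus 4.4 kcal/mol, margin 0.4 kcal/mol, as far as that range reaches from the median; neither margin says how accurate a reaction energy is at this level: each measures the spread of the correction. On this step, by the count of molecules alone, -61.9 kcal/mol plus 4.5 kcal/mol gives -57.4 kcal/mol, 0.6 kcal/mol from the computed -58.0 kcal/mol: inside the count's margin of 1.1 kcal/mol. The class's rule yields -61.9 kcal/mol plus 4.4 kcal/mol, that is -57.5 kcal/mol, and leaves 0.5 kcal/mol to the computed -58.0 kcal/mol: outside the class's margin of 0.4 kcal/mol; the nearer estimate is the class's.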